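`C[C:8]#[N+:5][O-:4].COC(=O)[C:1](C(F)F)=[O:2]`

I have two new bonds to make, C8-O2 and O4-C1, in `C[C:8]#[N+:5][O-:4].COC(=O)[C:1](C(F)F)=[O:2]>>COC(=O)[C@@:1]1(C(F)F)[O:4][N:5]=[C:8](C)[O:2]1`. No bond breaks outright. C8-N5 is drawn triple on the left and double on the right. O2-C1 drops to a single bond.

I read the atoms next. C8 carries the methyl group and is bonded to N5. N5 carries the formal plus charge. O4 carries the formal minus charge and is bonded to N5 alone. So the left molecule offers a chain of three atoms: C8, N5 and O4. The other molecule has C1 doubly bonded to O2. C1 also carries the ester group and the difluoromethyl group. Those groups stay on C1, and the methyl group stays on C8. On the right, C8 holds O2 and N5, and C1 holds O2 and O4. The product holds a five-membered ring. I walk round it: C1, O4, N5, C8, O2, and back to C1.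

The step drawn here, read from left to right, is a 1,3-dipolar cycloaddition of a nitrile oxide to a carbonyl group.

I fix the terms now: energies are given in electronic energy at B3LYP-D3(BJ)/def2-SVP in the gas phase and a barrier is counted from the complex of the two partners, unless something else is named. Bond orders are Wiberg bond orders in the IAO basis.

How far apart are C8 and O2, and O4 and C1, on the way up? In the calculation, 26% of the way along the stretch of the path in which the bonds change, the electronic energy at B3LYP-D3(BJ)/def2-SVP in the gas phase lies 10.0 kcal/mol above the complex of the two partners; C8-O2 measures 2.13 Å (bond order 0.16), O4-C1 measures 2.19 Å (0.20).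

How high is the transition state? The calculation gives an 11.6 kcal/mol barrier above the complex of the two partners, in electronic energy at B3LYP-D3(BJ)/def2-SVP in the gas phase. Beside it stands a 12.0 kcal/mol barrier above the complex of the two partners, in electronic energy at ωB97M-V/def2-TZVP//B3LYP-D3(BJ)/def2-SVP in the gas phase.

Where does the transition state lie? 40% of the stretch of the path in which the bonds change lies before the transition state. How far have the two forming bonds come there? Early or late is judged here by the bond orders: on average the two forming bonds have come 29% of their way at the transition state (early under 40%, late over 60%), which makes it early; the place on the way, in per cent of the stretch, is a second measure. C1, O4, N5, C8 and O2 form a ring of five atoms at the transition state. The carbonyl group of the ester on C1 is s-trans there. The path has a single stage.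

What lengths and bond orders do C8-O2 and O4-C1 reach at the close of the stretch? Along the computed path, 98% of the way along the stretch of the path in which the bonds change, the electronic energy at B3LYP-D3(BJ)/def2-SVP in the gas phase lies 21.9 kcal/mol below the complex of the two partners; C8-O2 measures 1.40 Å (bond order 0.99), O4-C1 measures 1.53 Å (0.86).

From the point at 98% of that stretch the energy has 5.6 kcal/mol yet to fall to the minimum at the product end of the path. The step has a reaction energy that comes to -27.5 kcal/mol between the minima at the two ends of the path, in electronic energy at B3LYP-D3(BJ)/def2-SVP in the gas phase.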